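`CO[C:5]([O:6][CH2:8][C:1](c1ccccc1)=[CH2:9])=[S:2]>>CO[C:5](=[O:6])[S:2][CH2:9][C:1](c1ccccc1)=[CH2:8]`

`CO[C:5]([O:6][CH2:8][C:1](OC(F)(F)F)=[CH2:9])=[S:2]>>CO[C:5](=[O:6])[S:2][CH2:9][C:1](OC(F)(F)F)=[CH2:8]`

The two reactions shown share their class: either one, taken from left to right as drawn, is a [3,3] rearrangement of an O-allylic thiono compound to the S-allylic thiolo compound, drawn as one step.

The phenyl member and the trifluoromethoxy member differ in one group, the group on C1: a phenyl ring, bonded through a ring carbon, in the phenyl member, and a trifluoromethoxy group, bonded through its oxygen, in the trifluoromethoxy member. On the left-hand side of each reaction, C5 carries S2 as a thiocarbonyl sulfur and O6 as a single-bonded oxygen. O6 is bonded to the methylene carbon C8, C8 is bonded to C1, and C1 has the terminal methylene carbon C9 on its double bond. On the right-hand side of each reaction, C5 carries O6 as a carbonyl oxygen and S2 as a single-bonded sulfur. S2 is bonded to the methylene carbon C9, and C8 is the terminal methylene carbon on the double bond of C1. For both members, S2-C9 forms and O6-C8 breaks. C5-O6 rises to a double bond, and S2-C5 drops to a single bond. C8-C1 rises to a double bond, and C1-C9 drops to a single bond. On each side the changed group sits directly on C1, an atom whose bonds change.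

Structures are not part of the comparison: reactants and products are those optimised at B3LYP-D3(BJ)/def2-SVP for both levels; which member has the lower, that is the more negative, reaction energy is said only for differences above 1.0 kcal/mol; both reaction energies are defined alike: the difference between the reactant and the product, each at its lowest located minimum, with the left-hand side subtracted; only the level changes; the reaction energies stay electronic and in the gas phase.

At B3LYP/def2-SVP the phenyl member shows a reaction energy of -14.5 kcal/mol, the trifluoromethoxy member one of -15.7 kcal/mol: a difference of 1.2 kcal/mol, and the trifluoromethoxy member lies lower.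

The phenyl member's reaction energy at B3LYP-D3(BJ)/def2-SVP amounts to -15.0 kcal/mol, the trifluoromethoxy member's to -15.0 kcal/mol, one and the same value to the tenth: no lower member is named.

Run the trifluoromethoxy member's reaction forwards and the phenyl member's backwards, on paper: the energy of that exchange is the trifluoromethoxy member's reaction energy less the phenyl member's.

The step from B3LYP/def2-SVP to B3LYP-D3(BJ)/def2-SVP changes the reaction energy of the phenyl member by -0.5 kcal/mol and that of the trifluoromethoxy member by +0.7 kcal/mol: the difference goes from -1.2 kcal/mol to 0.0 kcal/mol, a change of 1.2 kcal/mol.

In this class, where 143 pairs of 121 reactions are counted, the median shift of a reaction energy is 1.0 kcal/mol in size, the median change of a difference 1.1 kcal/mol; eight in ten differences change by 2.0 kcal/mol or less; of 73 pairs with a lower member at B3LYP/def2-SVP, that member is still the lower at B3LYP-D3(BJ)/def2-SVP in 40, the other one in 3, and the call is too close in 30; this pair is part of that count.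

Looking ahead to the next pair of this class, take the difference as it stands at B3LYP/def2-SVP and use that value at B3LYP-D3(BJ)/def2-SVP: eight pairs out of ten stay within 2.0 kcal/mol; the lower member stays the lower in 40 of 73 pairs that can be ranked; here the difference is no steadier than a single reaction energy, whose median shift is 1.0 kcal/mol against 1.1 kcal/mol; whether either level is right in itself, these counts do not say.

This pair's own difference changes by 1.2 kcal/mol between the two settings, within the rule's 2.0 kcal/mol; and a ranking is possible at B3LYP/def2-SVP (the trifluoromethoxy member lower) but not at B3LYP-D3(BJ)/def2-SVP.

How often such an estimate holds was counted on some computed cases of the class; for further cases it may hold less often.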